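Shown `Fc1cccc([N:7]=[N+:2]=[N-:5])c1.COC(=O)[CH:9]=[CH2:1]>>COC(=O)[C@H:9]1[N:7](c2cccc(F)c2)[N:2]=[N:5][CH2:1]1`, the forecaster thought the electronic match clear. As drawn, from left to right, this step is a 1,3-dipolar cycloaddition of an azide to an alkene. Partner A is `[N-:5]=[N+:2]=[N:7]c1cccc(F)c1`, which bears N2, N5 and N7, and partner B is `[CH2:1]=[CH:9]C(=O)OC`, which bears C1 and C9.

The forecaster reasoned that the ester group would withdraw density from the alkene and leave C1 as the most electron-poor site. It mistook N5 for the most nucleophilic end of the dipole, which in an azide is the substituted nitrogen (here N7), reasoning that the negative charge on N5 would not be shared with the aryl ring. The forecaster concluded that N5 should approach C1 closely and that N7 should reach C9 across a wider gap. The forecaster argued that the azide would have to bend and that the alkene would have to lose conjugation with the ester, and it expected no fast addition on that account. The forecaster judged that both bonds would be partly formed at the saddle point, and it expected the ring to be on its way to closure at a central transition state.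

What has to be known to test all this? The first thing is how close the reacting atoms come. Start with the contact at the terminal nitrogen, where the optimised structure has an N5-C1 distance of 1.99 Å at the transition state. The forecast of 2.10 Å for N5-C1 came out 0.11 Å too long, which counts as a hit. The other contact runs to the carbon bearing the ester group, and there the saddle point has an N7-C9 distance of 2.20 Å. The forecast of 2.35 Å for N7-C9 came out 0.15 Å too long, which counts as a hit.

A distance needs a scale, so what are these two to be read against? The ring as computed supplies an N5-C1 distance of 1.48 Å at the product end of the path and an N7-C9 distance of 1.46 Å.

Distances still leave open how much bonding is present, and that calls for a second kind of measure. The bond orders are of Wiberg's kind, in the IAO basis and the charges are IAO charges, at B3LYP-D3(BJ)/def2-SVP. For the two new contacts the calculation assigns an N5-C1 bond order of 0.46 at the transition state and an N7-C9 bond order of 0.30. The bonds already present in the partners need the same scrutiny, and the computed values are an N7-N2 bond order of 1.38, an N5-N2 bond order of 2.07 and a C9-C1 bond order of 1.46.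

How far along the way to the ring does that put the structure? N5-C1 has covered 45% of the way to its product bond order, and N7-C9 has covered 31% of the way to its product bond order. The two forming bonds have made 38% of their change in bond order on average. The blind forecast that the transition state would be central does not hold: the saddle point is early.

Energies come next, and a sceptic wants their terms stated before any value is accepted. The setting, unless another is named: electronic energy, ωB97M-V/def2-TZVP//B3LYP-D3(BJ)/def2-SVP, the gas phase, with a barrier measured from the complex of the two partners. Which pairing of frontier orbitals has the narrower gap to cross? On this question, the gap from the HOMO of partner B to the LUMO of partner A at B3LYP-D3(BJ)/def2-SVP, 6.3 eV, is larger than the gap from the HOMO of partner A to the LUMO of partner B at B3LYP-D3(BJ)/def2-SVP, 5.2 eV.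

What does it cost to bend each molecule into its shape at the saddle point? The electronic distortion energy of partner A at B3LYP-D3(BJ)/def2-SVP in the gas phase, 23.9 kcal/mol, is larger than that of partner B, 7.4 kcal/mol. What comes back once the bent partners meet? The calculation arrives at an electronic interaction energy of -22.0 kcal/mol between the two distorted partners at the transition state at B3LYP-D3(BJ)/def2-SVP in the gas phase. The 23.9 kcal/mol of electronic energy to distort partner A, the 7.4 kcal/mol of electronic energy to distort partner B and the electronic interaction energy of -22.0 kcal/mol between them add up to the barrier of 9.3 kcal/mol in electronic energy above the separated molecules at B3LYP-D3(BJ)/def2-SVP in the gas phase.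

Where does the path end in energy? The computed profile has a reaction energy of -21.3 kcal/mol at ωB97M-V/def2-TZVP//B3LYP-D3(BJ)/def2-SVP in the gas phase, in electronic energy, between the minima at the two ends of the path.

One question remains: how high is the climb from the starting complex? The calculation gives a barrier of 22.9 kcal/mol at ωB97M-V/def2-TZVP//B3LYP-D3(BJ)/def2-SVP in the gas phase, in electronic energy, above the complex of the two partners. The blind forecast of 19.0 kcal/mol for the barrier in electronic energy above the complex of the two partners at ωB97M-V/def2-TZVP//B3LYP-D3(BJ)/def2-SVP in the gas phase came out 3.9 kcal/mol too low.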